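A: The step as drawn is `[c:1]1c(c(cc(c1O)/C=C1/C(=O)N(C(S1)=O)CC(CC)CC)C(F)(F)F)OC[CH:6]=[CH2:8]>>C1(/SC(N(C1=O)CC(CC)CC)=O)=C/c1c([c:1]2[CH2:8][CH:6]COc2c(C(F)(F)F)c1)O`. One bond has to be made, C8-C1, and none is drawn as broken. C8-C6 becomes single.

B: Where do those atoms stand in the reactant?

A: C1 is the ring carbon that carries the radical. Its two ring neighbours bear the hydroxyl group and the ether oxygen of the allyl group. C8 is the terminal methylene of that allyl group. C6 is its inner carbon, joined through a methylene to the oxygen. In the product the radical is drawn on C6.

B: What class of step is that?

A: The change drawn is an attack of an aryl radical on an allyl group that closes a six-membered ring.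

B: The carbon with the ether oxygen has the trifluoromethyl group on its other side. How far apart are C8 and C1 at the saddle point, and how long is the old double bond there?

A: The transition state has C8-C1 at 2.31 Å at the saddle point, with C8-C6 measuring 1.35 Å at the saddle point.

B: And that double bond in the reactant?

A: The reactant has C8-C6 at 1.32 Å at the path's reactant end.

B: And the two bonds in the product?

A: The product has a C8-C1 length of 1.51 Å at the path's end, with C8-C6 measuring 1.48 Å at the end of the path.

B: How high is the barrier with these neighbours around C1?

A: For the energies, the measure is gas-phase free energy (1 atm, 298 K, low modes after Grimme), from the path's first minimum. The neural network potential OrbMol v2 provided geometries and energies. The step has a barrier of 6.6 kcal/mol. The barrier is that of one initial conformer.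

B: And where does the step finish?

A: The calculation places it at a reaction energy of -38.1 kcal/mol, from start to end of the path. The potential mimics ωB97M-V in def2-TZVPD.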